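Start with what you can read off the drawing: `CCO[C@H:8]1[C:6](=O)[C:9](OC)=[C:4]1OC>>CCO/[CH:8]=[C:4](/OC)[C:9](OC)=[C:6]=O`. Take the left-hand side atom by atom. C8 carries an ethoxy group and one hydrogen, and it is bonded to C4 and to the carbonyl carbon C6. C6 is joined on its other side to C9. C9 and C4 each carry a methoxy group, and the ring's double bond joins them. Count round the ring and you pass four carbons: C8, C6, C9 and C4.

What has to change to reach the right-hand side? C6-C8 breaks. C4-C8 rises to a double bond. C9-C4 drops to a single bond. C6-C9 rises to a double bond. And where does the ethoxy group end up? It stays on C8, which still has its hydrogen. C6 now has double bonds to C9 and to its oxygen.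

The step drawn here, read from left to right, is an electrocyclic ring opening of a cyclobutenone to a vinylketene.

The saddle point and the minima on both sides were optimised at B3LYP-D3(BJ)/def2-SVP, and every other level you meet here is a single point on those structures. So what does the barrier read at each level, and what does the reaction energy read? What follows is electronic energy at B3LYP-D3(BJ)/def2-SVP in the gas phase, with each barrier counted from the reactant at its lowest located minimum, wherever nothing else is named.

The level of the geometry itself gives a barrier of 35.1 kcal/mol at B3LYP-D3(BJ)/def2-SVP in the gas phase, in electronic energy, above the reactant at its lowest located minimum. For the ring and the open chain, the calculation has a 13.9 kcal/mol reaction energy at B3LYP-D3(BJ)/def2-SVP in the gas phase, in electronic energy, between the reactant and the product, each at its lowest located minimum.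

Now remove the dispersion term. What do you have at B3LYP/def2-SVP? The barrier on those structures is a barrier of 36.2 kcal/mol at B3LYP/def2-SVP//B3LYP-D3(BJ)/def2-SVP in the gas phase, in electronic energy, above the reactant at its lowest located minimum. At B3LYP-D3(BJ)/def2-SVP, in electronic energy, the D3(BJ) dispersion term lowers the barrier, counted from the reactant at its lowest located minimum, by 1.1 kcal/mol. Beside it stands a 14.6 kcal/mol reaction energy at B3LYP/def2-SVP//B3LYP-D3(BJ)/def2-SVP in the gas phase, in electronic energy, between the reactant and the product, each at its lowest located minimum.

Next, restore the dispersion term and change the basis set alone. What does B3LYP-D3(BJ)/def2-TZVP say? On the same geometries you get a barrier of 33.2 kcal/mol at B3LYP-D3(BJ)/def2-TZVP//B3LYP-D3(BJ)/def2-SVP in the gas phase, in electronic energy, above the reactant at its lowest located minimum. Against the geometry's own level, going from B3LYP-D3(BJ)/def2-SVP to B3LYP-D3(BJ)/def2-TZVP//B3LYP-D3(BJ)/def2-SVP, in electronic energy in the gas phase, lowers the barrier, counted from the reactant at its lowest located minimum, by 1.9 kcal/mol. The ring and the open chain are separated there by a 13.2 kcal/mol reaction energy at B3LYP-D3(BJ)/def2-TZVP//B3LYP-D3(BJ)/def2-SVP in the gas phase, in electronic energy, between the reactant and the product, each at its lowest located minimum.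

One level remains, with another functional on that basis set: M06-2X/def2-TZVP. What do you read there? On those geometries you find a barrier of 37.5 kcal/mol at M06-2X/def2-TZVP//B3LYP-D3(BJ)/def2-SVP in the gas phase, in electronic energy, above the reactant at its lowest located minimum. Set against the geometry's own level, going from B3LYP-D3(BJ)/def2-SVP to M06-2X/def2-TZVP//B3LYP-D3(BJ)/def2-SVP, in electronic energy in the gas phase, raises the barrier, counted from the reactant at its lowest located minimum, by 2.4 kcal/mol. For the ring and the open chain, you then have a 14.5 kcal/mol reaction energy at M06-2X/def2-TZVP//B3LYP-D3(BJ)/def2-SVP in the gas phase, in electronic energy, between the reactant and the product, each at its lowest located minimum.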